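`C/[CH:8]=[CH:3]/[CH:5]=[CH:6]/Cl.CNC(=O)[CH:2]=[CH2:9]`

Six atoms form the ring in which the bonds change: C8, C3, C5 and C6 of the diene `C/C=C/C=C/Cl`, and C2 and C9 of the amide `C=CC(=O)NC`. With labels the step reads `C/[CH:8]=[CH:3]/[CH:5]=[CH:6]/Cl.CNC(=O)[CH:2]=[CH2:9]>>CNC(=O)[C@H:2]1[C@H:6](Cl)[CH:5]=[CH:3][C@H:8](C)[CH2:9]1`.

What must happen can be read from the drawn structures. C8-C9 forms and C6-C2 forms. C3-C5 rises to a double bond. C8-C3 drops to a single bond, C5-C6 drops to a single bond, and C9-C2 drops to a single bond. The product `CNC(=O)[C@@H:2]1[CH2:9][C@@H:8](C)[CH:3]=[CH:5][C@H:6]1Cl` carries a methyl group on C8, a chlorine atom on C6 and the amide group on C2. The saddle point has the exo shape, with the diene s-cis.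

How high is the barrier of this step? The question needs a convention, and here it is: unless something else is named, an energy here is an electronic energy at ωB97M-V/def2-TZVP on geometries from B3LYP-D3(BJ)/def2-SVP in the gas phase, and a barrier is counted from the separated molecules. On that footing the calculation finds a barrier of 15.7 kcal/mol in electronic energy above the separated molecules at ωB97M-V/def2-TZVP//B3LYP-D3(BJ)/def2-SVP in the gas phase.

What becomes of this number when the nuclei are allowed to vibrate? Zero-point energy is the vibrational energy that a molecule keeps even in its ground vibrational state. With it included, the same saddle point stands at a barrier of 17.7 kcal/mol in electronic energy with zero-point energy above the separated molecules at ωB97M-V/def2-TZVP//B3LYP-D3(BJ)/def2-SVP in the gas phase.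

And with the thermal terms? The next kind of energy yields a barrier of 16.8 kcal/mol in enthalpy above the separated molecules at ωB97M-V/def2-TZVP//B3LYP-D3(BJ)/def2-SVP in the gas phase.

What does the free energy say? Computed for the same saddle point is a barrier of 31.4 kcal/mol in free energy (harmonic, 1 atm) above the separated molecules at ωB97M-V/def2-TZVP//B3LYP-D3(BJ)/def2-SVP in the gas phase. On the geometry's own level, going from electronic energy to free energy (harmonic, 1 atm) at B3LYP-D3(BJ)/def2-SVP in the gas phase raises the barrier, counted from the separated molecules, by 15.7 kcal/mol.

Does the treatment of the low modes matter? With that treatment changed, the result is a barrier of 31.9 kcal/mol in free energy (low modes after Grimme, 1 atm) above the separated molecules at ωB97M-V/def2-TZVP//B3LYP-D3(BJ)/def2-SVP in the gas phase.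

Which standard state is meant? Changing it as well leads to a barrier of 30.0 kcal/mol in free energy (low modes after Grimme, 1 M) above the separated molecules at ωB97M-V/def2-TZVP//B3LYP-D3(BJ)/def2-SVP in the gas phase.

From where is the barrier counted, and is there a second starting point once the two molecules have met? For that second starting point the climb comes out as a barrier of 20.2 kcal/mol in electronic energy above the complex of the two partners at ωB97M-V/def2-TZVP//B3LYP-D3(BJ)/def2-SVP in the gas phase.

How does the free energy look from the complex? The optimised structures lead to a barrier of 23.1 kcal/mol in free energy (low modes after Grimme, 1 M) above the complex of the two partners at ωB97M-V/def2-TZVP//B3LYP-D3(BJ)/def2-SVP in the gas phase.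

How far apart do the two zeros lie at the level of the geometries? There, counted from the complex of the two partners the barrier in electronic energy at B3LYP-D3(BJ)/def2-SVP in the gas phase is 7.2 kcal/mol higher than counted from the separated molecules. The depth of the complex is no sharp number here: in a double-zeta basis close partners borrow each other's basis functions, and that lowers both the complex and the transition state by a few kcal/mol against the separated molecules.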